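Question: for the addition of `CC#N` to `CCOC=O` that gives `[H]/N=C(/C)OC1OC1C`, what does a reading of the structures alone say about the barrier and the transition state, and what does the calculation say?

The forecaster could see the drawn structures of both sides and the bonds that change. It could see no energy, no length and no geometry of the saddle point. The labelled reaction is `C[CH2:3]O[CH:6]=[O:5].C[C:1]#[N:8]>>C/[C:1](=[N:8]/[H])[O:5][CH:6]1O[CH:3]1C`. Between the reactants and the product, C6-C3, N8-H3 and C1-O5 form and C3-H3 breaks. In the product C6 and C3 sit with one oxygen in a ring of three atoms, and O5 links C6 to C1. At the saddle point the reacting atoms form a ring of six.

The forecaster reasoned that nothing in the reacting groups would make this step easy. In the forecaster's view the hydrogen on C3 was not acidic and C3 was not nucleophilic. It reasoned that the nitrile carbon would be a poor electrophile toward a carbonyl oxygen. The forecaster argued that the new ring bond would arise inside a three-membered ring while a stabilised carbonyl group would be given up. The two methyl groups were expected to help very little. The forecaster concluded that the barrier should lie above anything usual for a polar addition.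

On the look of the transition state, the forecaster reasoned that a carbonyl double bond and a nitrile triple bond would be traded for weaker bonds. It therefore expected a transition state that would be late. The ring bond was expected to be partly made there but longer than in the finished ring. The hydrogen was expected to stand beyond the middle of its transfer, with the bond to nitrogen expected to be longer than a finished one.

The saddle point and the energies are the RGD1 data set's: electronic energies at B3LYP-D3/TZVP in the gas phase, each side as the set optimised it, each molecule on its own. The set assigned the saddle point to this reaction with a trained classifier and reports no path followed from it at a DFT level. Bond orders (Wiberg, IAO basis) and IAO charges are ours, at B3LYP-D3(BJ)/def2-SVP on the set's geometries.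

At the saddle point the calculation gives C6-C3 at 1.76 Å and N8-H3 at 1.21 Å and C1-O5 at 2.00 Å and C3-H3 at 1.52 Å at the transition state. The bond orders speak to the same four bonds: the bond order of C6-C3 at the transition state, 0.52, and that of N8-H3, 0.54, are about the same. Beside these the calculation gives a C1-O5 bond order of 0.31 at the transition state and a C3-H3 bond order of 0.28. On how far the bonds have come: on average the four forming and breaking bonds stand at 53% of their change in bond order. On the two bonds to carbon: at the transition state, C1-O5 is less advanced than C6-C3.

For the energies the calculation gives a barrier above the separate reactants that comes to 70.9 kcal/mol. The two sides differ by a reaction energy of 23.9 kcal/mol. For the back reaction the calculation gives a 47.0 kcal/mol reverse barrier above the product.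

Now the verdicts, item by item. On the barrier: the blind forecast of 70.0 kcal/mol for the barrier lies 0.9 kcal/mol under the calculated value and counts as a hit. On the position of the transition state: the blind forecast that the transition state would be late does not hold: the transition state is central. On the ring bond: the blind forecast of 2.05 Å for C6-C3 at the transition state is 0.29 Å longer than the calculated value. On the bond to nitrogen: the forecast of 1.30 Å for N8-H3 is 0.09 Å longer than the calculated value and counts as a hit.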